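On or next to the reacting atoms stand a methylsulfonyl group, a trifluoromethyl group and a methyl group, as the drawn step shows: `CS(=O)(=O)[C-:2]([N+:1](C)=[CH2:7])[C:8](C(F)(F)F)=[O:9]>>CS(=O)(=O)[C:2]1=[C:8](C(F)(F)F)[O:9][CH2:7][N:1]1C`

The step drawn here, read from left to right, is a ring closure of an acyl azomethine ylide to a 4-oxazoline.

What is the molecule on the left? It is an open chain with two formal charges. C2 bears the negative charge and is bonded to three atoms: the sulfur of the methylsulfonyl group, N1 and C8. N1 bears the positive charge and carries the methyl group. It is joined to C7, a methylene end, by a double bond. C8 carries the trifluoromethyl group and is joined to O9 by a double bond.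

What stands on the right? The product is a neutral molecule with a five-membered ring. The ring runs from N1 through C2, C8, O9 and C7 and back to N1. Its one oxygen lies between C8 and the methylene carbon, and its nitrogen still carries the methyl group.

Which bonds differ between the two sides? C7-O9 is the new bond, and no atom loses a bonded partner. N1-C7 drops to a single bond, and C8-O9 drops to a single bond. C2-C8 rises to a double bond.

One set of geometries, optimised at B3LYP-D3(BJ)/def2-SVP, serves both levels; all energies are electronic energies in the gas phase; a reaction energy is the difference between the reactant and the product, each at its lowest located minimum. From B3LYP/def2-SVP to B3LYP-D3(BJ)/def2-SVP this step's reaction energy goes from -7.7 kcal/mol to -6.5 kcal/mol: the reaction energy shifts by +1.2 kcal/mol. In this class, with 55 steps counted, the median shift is +1.0 kcal/mol, with eight of ten between +0.4 kcal/mol and +1.7 kcal/mol; this step, one of those counted, lies inside that span. For a further step in this class, the estimate of the reaction energy at B3LYP-D3(BJ)/def2-SVP is the value at B3LYP/def2-SVP plus 1.0 kcal/mol, usually to within 0.7 kcal/mol, as far as that span reaches from the median; that margin is on the change of level alone; the margin, 0.7 kcal/mol, is more than half of the median's 1.0 kcal/mol: the rule tells which way the reaction energy shifts rather than by how much. For this step the rule yields -7.7 kcal/mol plus 1.0 kcal/mol, that is -6.7 kcal/mol, where B3LYP-D3(BJ)/def2-SVP gives -6.5 kcal/mol; the two values lie 0.2 kcal/mol apart, inside the margin; the rule aside, 1.2 kcal/mol separates the value at B3LYP/def2-SVP from the value at B3LYP-D3(BJ)/def2-SVP.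

How often such an estimate holds was counted on some computed cases of the class; for further cases it may hold less often.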